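The forecaster could see the two structures, the bonds that change, the level and the medium, and it saw no number from the calculation. What lay before it was the reaction as drawn, `C[C:1]([CH:3]=[CH2:6])=[CH2:8].O=C1C=C(Br)C(=O)[CH:9]=[CH:4]1>>C[C:1]1=[CH:3][CH2:6][C@@H:9]2C(=O)C(Br)=CC(=O)[C@@H:4]2[CH2:8]1`.

As drawn, from left to right, this step is a Diels-Alder reaction.

Partner A is `[CH2:6]=[CH:3][C:1](=[CH2:8])C`, which bears C1, C3, C6 and C8, and partner B is `O=C1[CH:4]=[CH:9]C(=O)C(Br)=C1`, which bears C4 and C9. Two bonds form, C6-C9 and C8-C4, and they close a ring of six atoms: C1, C3, C6, C9, C4 and C8. C1-C3 rises to a double bond, C6-C3 and C1-C8 drop to single bonds, and C9-C4 drops to a single bond. The methyl group stays on C1, and the bromine stays on the ring double bond of partner B that does not react.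

How long should the two new bonds be at the transition state? The forecaster reasoned that the methyl group on C1 would push the largest frontier-orbital weight onto C8. It reasoned that the bromine would polarise the reacting double bond of partner B and make C4 the better acceptor. The forecaster expected the two new bonds to differ at the transition state, with C8-C4 clearly the shorter and C6-C9 the longer.

How high should the barrier be, and where on the path should the transition state lie? The forecaster reasoned that the loss of translational and rotational entropy would dominate the free energy of bringing two molecules together. It expected that entropy term to stand on top of the enthalpic barrier of an activated pair. The forecaster reasoned that a strongly exothermic reaction with forming bonds still long would have an early transition state.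

What does the calculation find between the two sides? The path runs in one stage, and the saddle point has a single imaginary frequency of 415i cm-1.

Where do the new bonds stand there? The finished product has C6-C9 at 1.54 Å at the product end of the path and C8-C4 at 1.53 Å. The saddle point has C6-C9 at 2.29 Å at the transition state. The forecast of 2.40 Å for C6-C9 came out 0.11 Å too long, which counts as a hit. For the bond from C8 the structure shows C8-C4 at 2.20 Å, and the forecast of 2.15 Å for C8-C4 came out 0.05 Å too short, which counts as a hit.

How high is the climb to that structure? Unless something else is named, an energy here is a free energy (low modes after Grimme, 1 M) at ωB97M-V/def2-TZVP on geometries from B3LYP-D3(BJ)/def2-SVP in the gas phase and a barrier is counted from the separated molecules. A first figure is a barrier of 4.6 kcal/mol at B3LYP-D3(BJ)/def2-SVP in the gas phase, in electronic energy, above the separated molecules. For the free energy, one set of structures, the saddle point and the minima on both sides as optimised at B3LYP-D3(BJ)/def2-SVP, gives a barrier in free energy (low modes after Grimme, 1 M) above the separated molecules in the gas phase of 18.5 kcal/mol at B3LYP-D3(BJ)/def2-SVP, 22.4 kcal/mol at B3LYP-D3(BJ)/def2-TZVP, 16.4 kcal/mol at PBE0-D3(BJ)/def2-SVP, 26.8 kcal/mol at ωB97X-D/def2-TZVP and 25.6 kcal/mol at ωB97M-V/def2-TZVP. The blind forecast of 21.5 kcal/mol for the barrier in free energy (low modes after Grimme, 1 M) above the separated molecules at ωB97M-V/def2-TZVP//B3LYP-D3(BJ)/def2-SVP in the gas phase came out 4.1 kcal/mol too low.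

Does a surrounding medium change the climb? At B3LYP-D3(BJ)/def2-SVP, in electronic energy, a conductor-like polarizable continuum model of acetonitrile in place of the gas phase lowers the barrier, counted from the separated molecules, by 1.4 kcal/mol. For comparison, at B3LYP-D3(BJ)/def2-SVP, in electronic energy, the SMD (solvation model based on density) continuum model of toluene in place of the gas phase moves the barrier, counted from the separated molecules, by 0.3 kcal/mol: the two values count as about the same.

Which frontier orbitals face each other across the two partners? The calculation places the HOMO of partner A at -6.4 eV at B3LYP-D3(BJ)/def2-SVP and the LUMO of partner B at -3.9 eV at B3LYP-D3(BJ)/def2-SVP. The gap from the HOMO of partner A to the LUMO of partner B at B3LYP-D3(BJ)/def2-SVP, 2.5 eV, is smaller than the gap from the HOMO of partner B to the LUMO of partner A at B3LYP-D3(BJ)/def2-SVP, 7.0 eV.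

Which way does charge move on the approach? The charges are IAO charges and the bond orders are of Wiberg's kind, in the IAO basis, at B3LYP-D3(BJ)/def2-SVP. Partner A has given up 0.21 e of charge at the transition state, and partner B has taken up 0.21 e of charge at the transition state. The end atoms of partner A have C6 with a charge of -0.27 e at the reactant end of the path against C6 with a charge of -0.23 e at the transition state, and at the other end the pair is C8 with a charge of -0.29 e at the reactant end of the path and C8 with a charge of -0.24 e at the transition state. On partner B the pairs are C9 with a charge of -0.15 e at the reactant end of the path with C9 with a charge of -0.18 e at the transition state, and C4 with a charge of -0.15 e at the reactant end of the path with C4 with a charge of -0.17 e at the transition state.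

What does it cost to bring each partner into shape? The electronic distortion energy of partner A at B3LYP-D3(BJ)/def2-SVP in the gas phase, 21.6 kcal/mol, is larger than that of partner B, 9.2 kcal/mol. Against that cost stands an electronic interaction energy of -26.1 kcal/mol between the two distorted partners at the transition state at B3LYP-D3(BJ)/def2-SVP in the gas phase.

How far have the bonds come at the saddle point? The two new bonds show C6-C9 with a bond order of 0.31 at the transition state and C8-C4 with a bond order of 0.37. The chain of partner A shows C3-C1 with a bond order of 1.35, C6-C3 with a bond order of 1.51 and C1-C8 with a bond order of 1.44. In partner B the reacting ring bond is C9-C4 with a bond order of 1.41. C6-C9 stands at 31% of its change in bond order, and C8-C4 stands at 36% of its change in bond order. On average the two forming bonds stand at 33% of their change in bond order. The blind forecast that the transition state would be early holds: this is an early transition state.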